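Read as drawn, the labelled step `FC(F)(F)[C:6]([CH:3]=[C:4]=[O:7])=[O:10].Cl[C:9]#[CH:5]>>FC(F)(F)[c:6]1[cH:3][c:4](=[O:7])[c:9](Cl)[cH:5][o:10]1` places a trifluoromethyl group on C6, the carbon that carries O10, and a chlorine on C9 of the alkyne. The step drawn here, read from left to right, is a [4+2] cycloaddition of an alpha-oxoketene with an alkyne to a 4H-pyran-4-one. The molecule on the left is an open chain: C6 is double-bonded to O10 and singly bonded to C3, and C3 carries one hydrogen and is double-bonded to C4, the ketene carbon, which in turn carries O7. The molecule on the right is a two-carbon alkyne, with C9 and C5 joined by a triple bond and a hydrogen on C5. The product is one molecule with a six-membered ring of O10, C6, C3, C4, C9 and C5. Two bonds are new in it: O10-C5 joins the carbonyl oxygen of the chain to the hydrogen-bearing alkyne carbon, and C4-C9 joins the ketene carbon to the chlorine-bearing one. As drawn, no link between two atoms is gone, and the remaining changes are in bond order. O10-C6 drops to a single bond, C3-C4 drops to a single bond, C6-C3 rises to a double bond, and the triple bond C5-C9 becomes a double bond. In the product the chlorine stands on C9, bonded to C4, and the hydrogen on C5, bonded to O10. One set of geometries, optimised at B3LYP-D3(BJ)/def2-SVP, serves both levels; electronic energies in the gas phase are used throughout; each reaction energy is taken between the separate, relaxed molecules of the two sides. The reaction energy of this step is -65.8 kcal/mol at B3LYP-D3(BJ)/def2-SVP, -59.9 kcal/mol at ωB97M-V/def2-TZVP: the reaction energy shifts by +5.9 kcal/mol. Within the class, over 277 counted steps, the shift has its median at +6.0 kcal/mol; +4.5 kcal/mol to +7.2 kcal/mol holds eight of ten; this step, one of those counted, lies inside that span. With a further step of this class in hand, its reaction energy at B3LYP-D3(BJ)/def2-SVP plus 6.0 kcal/mol stands for the one at ωB97M-V/def2-TZVP; the margin is 1.5 kcal/mol, that span's farthest reach from its median; such a margin covers the move from one level to the other and says nothing of the error left at the second. On this step: -65.8 kcal/mol plus 6.0 kcal/mol gives -59.8 kcal/mol; the calculation at ωB97M-V/def2-TZVP has -59.9 kcal/mol, 0.1 kcal/mol away, inside the margin.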